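Let us start with what hangs on the reacting atoms in `COC(OC)[C:8]#[C:3][CH2:2][O:5][S:9]C>>COC(OC)[C:8](=[C:3]=[CH2:2])[S@:9](C)=[O:5]`. C8 bears the carbon with the two methoxy groups. C3 stands between C8 and C2, and C2 is a methylene end tied to O5. O5 is tied to S9, and S9 carries a methyl group. In the product, S9 holds O5, the methyl group and C8, while C3 is the central allene carbon.

As drawn, from left to right, this step is a [2,3]-sigmatropic rearrangement of a propargylic sulfenate to an allenyl sulfoxide.

We can write the changes straight from the drawing. C8-S9 forms and C2-O5 breaks. In the same step C8-C3 drops to a double bond, C3-C2 rises to a double bond and O5-S9 gains double-bond character. The reacting atoms C2, C3, C8, S9 and O5 form a ring of five atoms at the transition state.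

What might we ask of such a step from the structures alone? The forecaster reasoned that sulfur is large and polarizable and that the breaking carbon-oxygen bond is weak and polar. The forecaster thought the alkyne should cost a little in bending away from linearity. For the two ends of the path, it expected the sulfoxide to be clearly more stable than the sulfenate. It expected the allene to take back part of that gain.

Now we need numbers on the board. Here the level is ωB97M-V/def2-TZVP//B3LYP-D3(BJ)/def2-SVP in the gas phase, energies are told in electronic energy and a barrier is measured from the reactant at its lowest located minimum, save where something else is named.

How high is the climb? The calculation finds a 17.4 kcal/mol barrier above the reactant at its lowest located minimum, in electronic energy at ωB97M-V/def2-TZVP//B3LYP-D3(BJ)/def2-SVP in the gas phase. The blind forecast of 21.0 kcal/mol for the barrier in electronic energy above the reactant at its lowest located minimum at ωB97M-V/def2-TZVP//B3LYP-D3(BJ)/def2-SVP in the gas phase lies 3.6 kcal/mol over the calculated value.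

That is one barrier of several that we can quote for this saddle point. Zero-point energy is the energy of vibration that every molecule retains even in its lowest vibrational state. With that term in the count we reach a 16.1 kcal/mol barrier above the reactant at its lowest located minimum, in electronic energy with zero-point energy at ωB97M-V/def2-TZVP//B3LYP-D3(BJ)/def2-SVP in the gas phase.

Enthalpy is our next entry, and we write a 15.6 kcal/mol barrier above the reactant at its lowest located minimum, in enthalpy at ωB97M-V/def2-TZVP//B3LYP-D3(BJ)/def2-SVP in the gas phase.

On to free energy, where we have an 18.1 kcal/mol barrier above the reactant at its lowest located minimum, in free energy (harmonic, 1 atm) at ωB97M-V/def2-TZVP//B3LYP-D3(BJ)/def2-SVP in the gas phase.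

Treating the low modes differently, we arrive at a 17.2 kcal/mol barrier above the reactant at its lowest located minimum, in free energy (low modes after Grimme, 1 atm) at ωB97M-V/def2-TZVP//B3LYP-D3(BJ)/def2-SVP in the gas phase.

Next we keep the geometries and change the functional. On the geometries optimised at B3LYP-D3(BJ)/def2-SVP, the saddle point's and those of the minima on both sides, the barrier in electronic energy above the reactant at its lowest located minimum in the gas phase comes to 19.2 kcal/mol at B3LYP-D3(BJ)/def2-SVP, 20.2 kcal/mol at M06-2X/def2-TZVP, 17.6 kcal/mol at PBE0-D3(BJ)/def2-SVP, 23.2 kcal/mol at ωB97X-D/def2-SVP and 17.4 kcal/mol at ωB97M-V/def2-TZVP.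

Acetonitrile goes on the board next. At B3LYP-D3(BJ)/def2-SVP, in electronic energy, the SMD (solvation model based on density) continuum model of acetonitrile in place of the gas phase moves the barrier, counted from the reactant at its lowest located minimum, by 0.6 kcal/mol: the two values count as about the same.

Toluene takes its turn after that. At B3LYP-D3(BJ)/def2-SVP, in electronic energy, the SMD (solvation model based on density) continuum model of toluene in place of the gas phase moves the barrier, counted from the reactant at its lowest located minimum, by 0.1 kcal/mol: the two values count as about the same.

That leaves the question of where the step leads.

We write down a -4.2 kcal/mol reaction energy between the minima at the two ends of the path, in electronic energy at ωB97M-V/def2-TZVP//B3LYP-D3(BJ)/def2-SVP in the gas phase.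

We end on a -4.5 kcal/mol reaction energy between the reactant and the product, each at its lowest located minimum, in electronic energy at ωB97M-V/def2-TZVP//B3LYP-D3(BJ)/def2-SVP in the gas phase.

The blind forecast of -20.0 kcal/mol for the reaction energy in electronic energy between the reactant and the product, each at its lowest located minimum at ωB97M-V/def2-TZVP//B3LYP-D3(BJ)/def2-SVP in the gas phase lies 15.5 kcal/mol under the calculated value.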